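`[O:2]=[C:5]([NH:4][c:1]1[cH:6]cc(-c2nc(O)cc(n2)C(F)(F)F)nc1)[C:3](Cl)(F)F`

Begin with what stays the same on both sides of the step: the pyrimidine ring with its hydroxy and trifluoromethyl groups, the pyridine ring bonded to it, and the amide on C1 of that pyridine ring. Here is the molecule, and start and end are drawn alike.

`[O:2]=[C:5]([NH:4][c:1]1[cH:6]cc(-c2nc(O)cc(n2)C(F)(F)F)nc1)[C:3](Cl)(F)F`

No bond forms or breaks: this is a rotation around the bond from carbon to nitrogen in an N-aryl amide. Now find the moving part, C5-N4. At C5 you see O2 and C3, and C3 carries fluorine and chlorine. At N4 you see H4 and C1, the ring carbon. The coordinates and energies were taken from OrbMol v2, a neural network potential. Take O2 as your landmark and follow what happens around it.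

Which group faces O2? C1 and H4 trade places: C1 is on the side of O2 before the turn, H4 after the turn. Before the turn the torsion angle O2-C5-N4-C1 is about 0°, at the saddle point -67°, after the turn about 180°. At the saddle point the torsion angle O2-C5-N4-H4 comes to 67°; it is about -175° before the turn and about 5° after the turn. How do the groups on N4 pass each other? At the transition state both groups on N4 lean toward O2, one on each face of the carbonyl plane.

Does the axis bond stretch during the motion? C5-N4 passes from 1.35 Å before the turn to 1.43 Å at the transition state and to 1.36 Å after the turn. Does N4 keep its shape? The total of the bond angles around N4 reads about 345° in the transition state, against 360° before the turn and 360° after the turn. Does the carbonyl feel the turn? Before the turn C5-O2 is 1.20 Å, at the saddle point 1.19 Å, after the turn 1.20 Å.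

Does the motion stay on this axis alone? Look at the bonds next door. N4-C1 turns as well on the way. The tilt about N4-C1, counted from flat, reads about 25° at the transition state, against about 5° before the turn and about 75° after the turn. At the other end of the amide, a turn about C5-C3 comes with the motion. OrbMol v2 aims to copy ωB97M-V in def2-TZVPD. With the shape in hand, you can turn to the energies.

What does the passage cost? Gas-phase electronic energy is meant, measured from the starting form, where nothing else is named. The step demands a climb of 18.3 kcal/mol in electronic energy to the saddle point. Add the thermal terms and you reach a barrier of 17.6 kcal/mol in free energy (298 K, one atmosphere, Grimme's treatment of low modes). The path was followed from a single starting conformer. And where does the step end? The end lies 6.7 kcal/mol above the start in electronic energy. The free energy of the step at 298 K comes to 6.4 kcal/mol. The end form faces 11.6 kcal/mol in electronic energy for the reverse step. One last remark on the scope of this walk. Just one of the two ways over the top was computed.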